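`N#CC[N:8]=[N+:6]=[N-:1].C[C:2](C)=[CH2:5]`

The ring in which everything happens has five members: N1, N6 and N8 of the azide, and C2 and C5 of the alkene. The azide is `N#CC[N:8]=[N+:6]=[N-:1]`, in which N8 carries the cyanomethyl group and N1 is the free terminus, drawn with a formal negative charge beside the positive N6. The alkene is `C[C:2](C)=[CH2:5]`, in which C2 bears both methyl groups and C5 is the methylene end. The product `C[C:2]1(C)[N:8](CC#N)[N:6]=[N:1][CH2:5]1` joins the substituted nitrogen to the substituted carbon and the terminal nitrogen to the methylene carbon. Two bonds form, N8-C2 and N1-C5. Within the alkene, C2-C5 drops to a single bond, and within the azide N8-N6 drops to a single bond as well. The whole change is written as `N#CC[N:8]=[N+:6]=[N-:1].C[C:2](C)=[CH2:5]>>C[C:2]1(C)[N:8](CC#N)[N:6]=[N:1][CH2:5]1`.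

The drawn structures leave several matters open. Does the path pass through one stage or through several? Where along the stretch of bond change does the energy reach its top, and how high is that top? At which positions do the two new bonds reach the midpoint of their change? These questions are taken in turn while the path is followed from the reactant end to the product end.

Two conventions come beforehand. For the energies, the level is B3LYP-D3(BJ)/def2-SVP in the gas phase and the energies are given in electronic energy, unless something else is named; a barrier is counted from the complex of the two partners. For the bonding, by bond order is meant the Wiberg bond order in the IAO basis.

As to the overall form, the path runs in one stage. What there is to look at near the reactant end is the pair of separations across the open ring, nitrogen to carbon on each side: at 3% of the stretch of the path in which the bonds change the electronic energy at B3LYP-D3(BJ)/def2-SVP in the gas phase is 10.7 kcal/mol above the complex of the two partners, with N8-C2 at 2.57 Å (bond order 0.05), N1-C5 at 2.56 Å (0.06).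

The next thing to locate is the top of the profile. In the calculation, the transition state lies at 40% of the stretch of the path in which the bonds change, and judged by how far the bond changes have come, the transition state is early. The climb to it comes out as a barrier in electronic energy above the complex of the two partners at B3LYP-D3(BJ)/def2-SVP in the gas phase that comes to 18.1 kcal/mol. A single-point treatment on the same geometries yields a barrier in electronic energy above the complex of the two partners at ωB97M-V/def2-TZVP//B3LYP-D3(BJ)/def2-SVP in the gas phase that comes to 23.3 kcal/mol. What these two values show is the dependence of one computed quantity on the functional and basis chosen; what they leave open is which of them stands closer to the truth.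

Beyond the top, attention turns to the two new bonds individually. For the bond at the methylene end, N1-C5 is half changed at 49% of the stretch of the path in which the bonds change. For the bond at the carbon with the two methyl groups, N8-C2 is half changed at 59% of that stretch. Nothing beyond these two positions is claimed for the relation between the bonds.

What remains is the product end, where the ring of the triazoline is closing and the same two contacts are the quantities to inspect: at 99% of the stretch of the path in which the bonds change the electronic energy at B3LYP-D3(BJ)/def2-SVP in the gas phase is 15.6 kcal/mol below the complex of the two partners, with N8-C2 at 1.65 Å (bond order 0.85), N1-C5 at 1.50 Å (0.98).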